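Student: What happens in this step, `C/[N+:3]([CH2-:7])=[CH:8]/C.C[C:5]#[C:4]c1ccco1>>C[N:3]1[CH2:7][C:4](c2ccco2)=[C:5](C)[C@H:8]1C`, and how does it get from one side to the other?

Tutor: Look first at which groups sit on the reacting atoms. Partner A is `[CH2-:7]/[N+:3](C)=[CH:8]\C`, which bears N3, C7 and C8, and partner B is `C[C:5]#[C:4]c1ccco1`, which bears C4 and C5. In partner A, N3 carries a methyl group and is drawn with a positive charge. C7 is a bare methylene end with a negative charge, and C8 carries one hydrogen and a methyl group. In partner B, C5 carries a methyl group and C4 carries the furan ring. The two ends of the triple bond are therefore substituted differently, and so are the two carbon ends of partner A.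

As drawn, from left to right, this step is a 1,3-dipolar cycloaddition of an azomethine ylide to an alkyne.

Compare the two sides of the drawing. C8-C5 forms and C7-C4 forms. The drawn double bond C8-N3 drops to a single bond, and the triple bond C5-C4 ends as a double bond. The product holds a ring of five atoms. That leaves several open questions. How long are the new bonds at the transition state? Has one of them come further than the other? Which partner gives up charge? What does it cost to bend each partner into shape, and how high is the climb?

Begin with the geometry: the optimised transition state has C8-C5 at 2.50 Å and C7-C4 at 2.57 Å at the transition state. Bond orders are Wiberg bond orders in the IAO basis and charges are IAO charges, at B3LYP-D3(BJ)/def2-SVP. How far has each bond come? The bond order of C8-C5 at the transition state, 0.20, and that of C7-C4, 0.18, are about the same. On average the two forming bonds stand at 18% of their change in bond order at the transition state, and at the transition state, C8-C5 and C7-C4 are about equally far along. Among the bonds already drawn, the calculation has C8-N3 with a bond order of 1.31 at the transition state and C5-C4 with a bond order of 2.47. Where does this point lie on the path? The transition state is early, and the path has a single stage.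

Now the flow of charge. Partner A has given up 0.17 e of charge at the transition state, and partner B has taken up 0.17 e of charge at the transition state. Turning to the frontier orbitals, the gap from the HOMO of partner B to the LUMO of partner A at B3LYP-D3(BJ)/def2-SVP, 6.0 eV, is larger than the gap from the HOMO of partner A to the LUMO of partner B at B3LYP-D3(BJ)/def2-SVP, 3.5 eV.

Next come the energies. Unless something else is named, barriers are counted from the separated molecules and given in electronic energy, in the gas phase, at ωB97M-V/def2-TZVP//B3LYP-D3(BJ)/def2-SVP. What does the bending cost? The electronic distortion energy of partner A at B3LYP-D3(BJ)/def2-SVP in the gas phase, 5.1 kcal/mol, is smaller than that of partner B, 8.7 kcal/mol. Against those costs stands an electronic interaction energy of -15.1 kcal/mol between the two distorted partners at the transition state at B3LYP-D3(BJ)/def2-SVP in the gas phase.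

How high is the climb? The calculation puts it at a 1.7 kcal/mol barrier in electronic energy above the separated molecules at ωB97M-V/def2-TZVP//B3LYP-D3(BJ)/def2-SVP in the gas phase. Beside it stands a 6.2 kcal/mol barrier in electronic energy above the complex of the two partners at ωB97M-V/def2-TZVP//B3LYP-D3(BJ)/def2-SVP in the gas phase. Where does the step end? Its end point lies at a -86.3 kcal/mol reaction energy in electronic energy between the separate, relaxed molecules of the two sides at ωB97M-V/def2-TZVP//B3LYP-D3(BJ)/def2-SVP in the gas phase.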